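The forecaster in this case could see the structures, the bonds that change, the level, the medium and the question asked; it could see no number from the calculation. The step, as drawn, is `COc1cc2c(cc1[C@H](C)[N:5](C/C=C/c1ccccc1)CCC[CH2:9][Br:2])C=CC(C)(C)O2>>COc1cc2c(cc1[C@H](C)[N+:5]1(C/C=C/c3ccccc3)CCC[CH2:9]1)C=CC(C)(C)O2.[Br-:2]`. The reaction is a ring closure in which an amine displaces bromide from its own chain. In the reactant, N5 carries three carbon groups: a benzylic carbon bearing a methyl group, a cinnamyl chain, and a chain of four carbons that ends in C9 and Br2. N5-C9 forms and C9-Br2 breaks. The product holds a new ring of five atoms with a formal positive charge on its nitrogen, and bromide stands apart as an anion.

The forecaster reasoned that a neutral molecule forming two ions would pay for the charge separation only through the attraction between those ions. It expected that cost to weigh on the barrier. It thought that the five-membered closure would force a somewhat bent approach of nitrogen, carbon and bromine, at a small cost. The forecaster argued that the branched benzylic carbon and the cinnamyl group would make reorganisation at the nitrogen dearer. On the other side, it reasoned that a tertiary amine should be a good nucleophile and that bromide should be a good leaving group. It concluded that the barrier should reflect both sides of this balance. It expected the carbon-bromine bond to be strongly stretched at the transition state, and it expected the forming nitrogen-carbon bond to be well developed there.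

Geometries and energies come from OrbMol v2, a neural network potential. The zero is the minimum at the reactant end of the path, the scale gas-phase electronic energy, unless said otherwise. The calculation assigns this ring closure a 22.0 kcal/mol barrier. The blind forecast of 25.0 kcal/mol for the barrier proved 3.0 kcal/mol too high. Next comes a 5.5 kcal/mol reaction energy, between the minima at the two ends of the path, where the products lie together as an ion pair. Only one starting conformer was followed.

The transition state itself deserves a closer reading. Bond orders are Wiberg's, from GFN2-xTB. The optimised structure shows an N5-C9 bond order of 0.31 at the transition state, beside a C9-Br2 bond order of 0.56.

Now the lengths of the two changing bonds. The reactant has C9-Br2 at 1.96 Å at the reactant end of the path, and the saddle point has C9-Br2 at 2.49 Å at the transition state. The forecast of 2.55 Å for C9-Br2 proved 0.06 Å too long. For the new bond, the product has N5-C9 at 1.53 Å at the product end of the path, and the saddle point has N5-C9 at 2.08 Å at the transition state. The forecast of 2.08 Å for N5-C9 proved right to the printed digit. The potential was fitted to reproduce ωB97M-V/def2-TZVPD. The reaction energy is uphill only because nothing solvates the ions in the gas phase: in a polar solvent such a ring closure runs downhill, to the ammonium salt.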